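Start with what is drawn. The reactant `[H]/N=[CH:4]/[C:1](N)=[N:2]/[H]` is a short chain: C4 is an imine carbon that carries H4 and a double bond to its own nitrogen. Next to it sits C1, which bears an amino group and a double bond to N2. N2 carries one hydrogen of its own. The product `N=[C:4]=[C:1](N)[NH2:2]` has the former H4 on N2, and C4 now stands between two double bonds, one to its nitrogen and one to C1. C1 ends up with two amino-type nitrogens. Read off the drawings, N2-H4 forms and C4-H4 breaks, while C1-N2 drops to a single bond. The hydrogen has to cross from C4 to N2 with C1 lying between them.

What would one expect from that alone? The forecaster reasoned that C4, C1, N2 and H4 would all have to be tied up at once in a tight cyclic arrangement with poor overlap, and it reasoned that the barrier should therefore be among the costliest for a process within one molecule. The forecaster judged the product to be the poorer of the two in stabilisation, so the transition state was expected to be late. The forecaster argued that the heavy atoms would also have to rearrange around C4, which should push the same way. On the sequence, the forecaster thought that the bond from carbon to hydrogen was the weaker and more polarizable one, so it should change before the new bond to nitrogen. It pictured no intermediate, and the path was expected to run in one stage.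

Now to the path itself, from the reactant end. Two conventions are needed: unless something else is named, an energy here is an electronic energy at B3LYP-D3(BJ)/def2-SVP in the gas phase, and a barrier is counted from the minimum at the reactant end of the path. Also, the charges are IAO charges and the bond orders are of Wiberg's kind, in the IAO basis.

The thing to watch on the way up is where H4 stands between its two partners. In the calculation, at 30% of the stretch of the path in which the bonds change the electronic energy at B3LYP-D3(BJ)/def2-SVP in the gas phase is 47.2 kcal/mol above the minimum at the reactant end of the path, with N2-H4 at 1.49 Å (bond order 0.23), C4-H4 at 1.38 Å (0.65).

From here the question is where the top lies and how high it is. The summit of the path amounts to a 56.0 kcal/mol barrier in electronic energy above the minimum at the reactant end of the path at B3LYP-D3(BJ)/def2-SVP in the gas phase, and the second method, applied to the same geometries, yields a 57.5 kcal/mol barrier in electronic energy above the minimum at the reactant end of the path at ωB97M-V/def2-TZVP//B3LYP-D3(BJ)/def2-SVP in the gas phase. On the height, the blind forecast of 68.0 kcal/mol for the barrier in electronic energy above the minimum at the reactant end of the path at B3LYP-D3(BJ)/def2-SVP in the gas phase came out 12.0 kcal/mol too high. As for the place of the summit, the blind forecast that the transition state would be late does not hold: judged by how far the bond changes have come, the transition state is central.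

Do the two bonds to H4 change one after the other? The forecast that C4-H4 would change before N2-H4 along the path does not hold: along the path C4-H4 and N2-H4 change together.

How many stages does the path have? The forecast that the path would run in one stage holds: the path has a single stage.

What remains is to look at the product side, where H4 has settled and what the energy is there: at 94% of the stretch of the path in which the bonds change the electronic energy at B3LYP-D3(BJ)/def2-SVP in the gas phase is 47.4 kcal/mol above the minimum at the reactant end of the path, with N2-H4 at 1.06 Å (bond order 0.78), C4-H4 at 2.10 Å (0.10).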